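Let us stand where the forecaster stood, looking at nothing but this: `C[Si:4](C)(C)[N:7](c1cccc(Cl)c1)[CH:1]=[O:5]>>C[Si:4](C)(C)[O:5]/[CH:1]=[N:7]/c1cccc(Cl)c1`. The step drawn here, read from left to right, is a 1,3-shift of a silyl group from nitrogen to oxygen. The forecaster thought at once of a ring through Si4, N7, C1 and O5 at the transition state. We can check the drawing while we stand here. On the left, Si4 carries three methyl groups and sits on N7, which also bears the chlorinated aryl ring and the formyl carbon C1. On the right, the same silyl group sits on O5, and C1 is double bonded to N7. So Si4-N7 breaks and Si4-O5 forms. In the same step N7-C1 rises to a double bond and C1-O5 drops to a single bond.

Now we follow the reasoning from those structures to a barrier. The forecaster pictured silicon going pentacoordinate on a trigonal bipyramid. The forecaster mistakenly put the departing nitrogen and the arriving oxygen in roughly opposite positions on it, though so small a ring can only hold them in adjacent ones. The forecaster reasoned that silicon tolerates such expansion well and that oxygen is a good nucleophile toward silicon. The small ring angle at silicon should cost energy, and the partial loss of amide conjugation should cost energy too. The aryl group on N7 was thought to help by stabilising the developing imine nitrogen through conjugation. The meta chlorine should push in the same direction by withdrawing electron density mildly. The forecaster reasoned from these costs and helps to a figure for the barrier.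

The same reasoning went on to the geometry. The forecaster thought the carbonyl oxygen already within reach of silicon in the reactant. The forecaster concluded that the transition state should be central, with both partial bonds stretched past their equilibrium values. The forecaster expected the silicon-oxygen distance to be slightly shorter than the silicon-nitrogen distance, since oxygen should bind silicon more tightly. It reasoned to a figure for each of the two.

Now we turn to the calculation, and we fix our terms on the board: barriers are counted from the reactant at its lowest located minimum; unless something else is named they are given in electronic energy, in the gas phase, at ωB97M-V/def2-TZVP//B3LYP-D3(BJ)/def2-SVP. We begin with the two ends of the path, which are separated by a reaction energy of 0.3 kcal/mol in electronic energy between the separate, relaxed molecules of the two sides at ωB97M-V/def2-TZVP//B3LYP-D3(BJ)/def2-SVP in the gas phase. How high is the climb between them? The calculation gives us a barrier in electronic energy above the reactant at its lowest located minimum at ωB97M-V/def2-TZVP//B3LYP-D3(BJ)/def2-SVP in the gas phase that comes to 18.6 kcal/mol. The blind forecast of 27.0 kcal/mol for the barrier in electronic energy above the reactant at its lowest located minimum at ωB97M-V/def2-TZVP//B3LYP-D3(BJ)/def2-SVP in the gas phase was 8.4 kcal/mol too high.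

What do the two bonds at silicon look like? On the nitrogen side the path opens with an Si4-N7 distance of 1.82 Å at the reactant end of the path. Then comes an Si4-N7 distance of 2.09 Å at the transition state. The forecast of 2.02 Å for Si4-N7 was 0.07 Å too short, which counts as a hit. On the oxygen side the path finishes with an Si4-O5 distance of 1.74 Å at the product end of the path. The computed saddle geometry holds an Si4-O5 distance of 2.05 Å at the transition state. The forecast of 1.96 Å for Si4-O5 was 0.09 Å too short, which counts as a hit.

To go beyond distances we need one more convention: the charges are IAO charges and the bond orders are of Wiberg's kind, in the IAO basis, at B3LYP-D3(BJ)/def2-SVP. We write down Si4 with a charge of 1.19 e at the reactant end of the path beside Si4 with a charge of 1.20 e at the transition state. For the nitrogen we have N7 with a charge of -0.43 e at the reactant end of the path beside N7 with a charge of -0.35 e at the transition state. The oxygen shows O5 with a charge of -0.47 e at the reactant end of the path beside O5 with a charge of -0.50 e at the transition state.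

What about the bonds themselves? At silicon the saddle geometry carries a bond order of 0.37 for Si4-O5 and a bond order of 0.43 for Si4-N7. Around the formyl carbon it carries a bond order of 1.49 for N7-C1 and a bond order of 1.40 for C1-O5. How far have the two bonds at silicon come? Si4-O5 has covered 53% of the way to its product bond order, and Si4-N7 has covered 43% of the way to its product bond order. On average the two forming and breaking bonds stand at 48% of their change in bond order. Along the path the bonds change in one stage. The blind forecast that the transition state would be central holds: the transition state is central.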